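`O=[S@@:2]1[CH2:3][C:9](c2ccccc2Cl)=[CH:6][CH2:8][O:7]1`

Sulfur S2 bears an exocyclic oxygen and is bonded to O7 and to the methylene C3. C9 carries the ortho-chlorophenyl group and is doubly bonded to C6. The methylene C8 links C6 to O7, which closes a ring of six atoms.

The step as drawn: `O=[S@@:2]1[CH2:3][C:9](c2ccccc2Cl)=[CH:6][CH2:8][O:7]1>>O=[S:2]=[O:7].Clc1ccccc1[C:9](=[CH2:3])[CH:6]=[CH2:8]`.

The step drawn here, read from left to right, is a retro-hetero-Diels-Alder loss of sulfur dioxide from a sultine to a diene.

C3-S2 breaks and C8-O7 breaks. C3-C9 rises to a double bond, C6-C8 rises to a double bond, O7-S2 rises to a double bond, and C9-C6 drops to a single bond.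

How high should the climb be? The forecaster pictured electrons moving round the ring in one cyclic shift. It reasoned that the aryl group on C9 would be conjugated with the forming diene. That conjugation should stabilise the transition state to a lesser extent than the product diene. The forecaster thought the ortho-chlorine would mostly twist the aryl ring and add little. It reasoned that the barrier should be clearly lower than that of a cyclic sulfone extrusion.

And where should the products lie? The forecaster argued that two sigma bonds would be traded for one new pi bond and a strengthened sulfur-oxygen double bond. It expected the loss of the weak sulfur-carbon bond to help. Without entropy the extrusion should be uphill, and the conjugated aryl diene should bring the product energy down somewhat.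

Now the calculation. The level is ωB97M-V/def2-TZVP//B3LYP-D3(BJ)/def2-SVP in the gas phase and the energies are given in electronic energy, unless something else is named; a barrier is counted from the reactant at its lowest located minimum. The saddle point stands at a 24.4 kcal/mol barrier in electronic energy above the reactant at its lowest located minimum at ωB97M-V/def2-TZVP//B3LYP-D3(BJ)/def2-SVP in the gas phase. The blind forecast of 25.0 kcal/mol for the barrier in electronic energy above the reactant at its lowest located minimum at ωB97M-V/def2-TZVP//B3LYP-D3(BJ)/def2-SVP in the gas phase was 0.6 kcal/mol too high, which counts as a hit.

What does the climb come to in other kinds of energy? The first correction gives a 22.7 kcal/mol barrier in electronic energy with zero-point energy above the reactant at its lowest located minimum at ωB97M-V/def2-TZVP//B3LYP-D3(BJ)/def2-SVP in the gas phase. The enthalpy of activation is the enthalpy of the saddle point minus that of the reactant, zero-point and thermal terms included. Here the calculation has a 22.8 kcal/mol barrier in enthalpy above the reactant at its lowest located minimum at ωB97M-V/def2-TZVP//B3LYP-D3(BJ)/def2-SVP in the gas phase. Free energy comes next, with a 22.9 kcal/mol barrier in free energy (harmonic, 1 atm) above the reactant at its lowest located minimum at ωB97M-V/def2-TZVP//B3LYP-D3(BJ)/def2-SVP in the gas phase. The other standard state gives a 22.9 kcal/mol barrier in free energy (harmonic, 1 M) above the reactant at its lowest located minimum at ωB97M-V/def2-TZVP//B3LYP-D3(BJ)/def2-SVP in the gas phase. A separate treatment of the low modes gives a 22.7 kcal/mol barrier in free energy (low modes after Grimme, 1 atm) above the reactant at its lowest located minimum at ωB97M-V/def2-TZVP//B3LYP-D3(BJ)/def2-SVP in the gas phase. Its counterpart in the other standard state is a 22.7 kcal/mol barrier in free energy (low modes after Grimme, 1 M) above the reactant at its lowest located minimum at ωB97M-V/def2-TZVP//B3LYP-D3(BJ)/def2-SVP in the gas phase.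

From where is the climb counted? So far the zero has been the reactant at its lowest located minimum. A second starting point gives a 23.5 kcal/mol barrier in electronic energy above the minimum at the reactant end of the path at ωB97M-V/def2-TZVP//B3LYP-D3(BJ)/def2-SVP in the gas phase.

Where does the step lead? The path closes with a 7.7 kcal/mol reaction energy in electronic energy between the minima at the two ends of the path at ωB97M-V/def2-TZVP//B3LYP-D3(BJ)/def2-SVP in the gas phase. Beside it stands a 9.1 kcal/mol reaction energy in electronic energy between the minima at the two ends of the path at B3LYP-D3(BJ)/def2-SVP in the gas phase. The full separation brings a 10.1 kcal/mol reaction energy in electronic energy between the separate, relaxed molecules of the two sides at ωB97M-V/def2-TZVP//B3LYP-D3(BJ)/def2-SVP in the gas phase. The blind forecast of 7.0 kcal/mol for the reaction energy in electronic energy between the separate, relaxed molecules of the two sides at ωB97M-V/def2-TZVP//B3LYP-D3(BJ)/def2-SVP in the gas phase was 3.1 kcal/mol too low.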